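Which bonds have to be made and broken in `N#C/[CH:3]=[CH:4]/C(F)(F)F.FC(F)(F)[C:8](=[O:7])[O:1][OH:9]>>N#C[C@@H:3]1[C@@H:4](C(F)(F)F)[O:9]1.FC(F)(F)[C:8]([OH:7])=[O:1]`?

As drawn, from left to right, this step is an epoxidation of an alkene by a peracid (the Prilezhaev reaction).

Three bonds form, C3-O9, C4-O9 and H9-O7, and two break, O9-H9 and O9-O1. The left side holds two molecules. One is an alkene, drawn with its cyano and trifluoromethyl groups trans across the double bond between C3 and C4. At the reacting carbons, C3 carries the cyano group and one hydrogen, while C4 carries the trifluoromethyl group and one hydrogen. The other molecule is the peracid, with a trifluoromethyl group on C8. C8 is double-bonded to the carbonyl oxygen O7 and single-bonded to O1. O1 and O9 make up the peroxide link, and O9 is the oxygen that carries H9.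

The right side also holds two molecules. One is an epoxide, a three-membered ring of two carbons and one oxygen. O9 is the oxygen that bridges C3 and C4 in this product, and C3-C4 drops to a single bond. C3 and C4 are both stereocentres as drawn. The other product is trifluoroacetic acid. O7 bears the former H9 in the acid and is its hydroxyl oxygen, and C8-O7 drops to a single bond. O1 is the carbonyl oxygen of the acid, and O1-C8 rises to a double bond.

A single level serves throughout, B3LYP-D3(BJ)/def2-SVP in the gas phase, for geometries and harmonic frequencies too; the class is one in which two molecules become two others; both reaction energies are differences between the separate, relaxed molecules of the two sides, product side less reactant side; free energies are for ideal gases at 298.15 K, each species at 1 atm. This step's reaction energy is -46.1 kcal/mol in electronic energy and -44.1 kcal/mol in free energy: a correction of +2.0 kcal/mol. By itself the entropy term is +1.1 kcal/mol: no molecule is gained or lost, so little free motion is traded for vibration or back; zero-point energy and thermal enthalpy make up the other +0.9 kcal/mol of the correction. Whatever the class, over 2,071 computed steps in which two molecules become two others, the largest with 23 non-hydrogen atoms, the middle one of the corrections is +1.9 kcal/mol; four in five stay between +0.1 kcal/mol and +3.7 kcal/mol; for a step whose class is not counted, that gives: electronic reaction energy plus 1.9 kcal/mol, margin 1.8 kcal/mol. A step run backwards has the opposite correction, though, so that estimate holds only for steps like those counted. +1.9 kcal/mol is the median correction of 503 counted steps of this one class; four in five of them lie from +1.4 kcal/mol to +2.4 kcal/mol; this step's own correction lies inside that range. To estimate the reaction energy in free energy of a further step of this class, add 1.9 kcal/mol to its electronic reaction energy and allow 0.5 kcal/mol (how far that range reaches from its median); the two margins come from how far the corrections scatter; the error of the level itself is in neither. On this step, by the count of molecules alone, -46.1 kcal/mol plus 1.9 kcal/mol gives -44.2 kcal/mol, 0.1 kcal/mol from the computed -44.1 kcal/mol: inside the count's margin of 1.8 kcal/mol. With the class's median instead, -46.1 kcal/mol plus 1.9 kcal/mol makes -44.2 kcal/mol, 0.1 kcal/mol away from the computed -44.1 kcal/mol, inside the class's margin of 0.5 kcal/mol; the two estimates are equally close.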